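In `[N-:7]=[N+:8]=[N:9]c1ccc(F)cc1` the azide chain N9, N8, N7 is attached through N9 to a benzene ring with fluorine in the para position, and N7 is its open end. In `[CH:3]#[C:1]C(C)=O` the triple bond joins C1, which bears an acetyl group, to C3, which bears hydrogen. The reaction as drawn is `Fc1ccc([N:9]=[N+:8]=[N-:7])cc1.CC(=O)[C:1]#[CH:3]>>CC(=O)[c:1]1[n:9](-c2ccc(F)cc2)[n:8][n:7][cH:3]1`. As drawn, from left to right, this step is a 1,3-dipolar cycloaddition of an azide to an alkyne. Two bonds form, N9-C1 and N7-C3, and they close a five-membered ring. In the product the aryl group on N9 and the acetyl group on C1 stand on neighbouring ring atoms.

The forecaster reasoned that the acetyl group would make the alkyne electron-poor. It expected the main orbital interaction to run from the occupied orbital of the azide to the vacant orbital of the alkyne. It thought the fluorine would lower the donor ability of the azide a little. The aryl and acetyl groups should cost some energy as neighbours. N9 would also bond to the carbon where the vacant orbital should have its smaller coefficient. This orientation should therefore lie somewhat above the alternative one. So the forecaster expected a barrier at the upper end of its assumed range. For the overall change, the forecaster reasoned that two pi bonds would be traded for two sigma bonds and that a stable ring would arise. It expected an exothermic step. The adjacent substituents should reduce the energy release slightly relative to the other orientation.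

The level is ωB97M-V/def2-TZVP//B3LYP-D3(BJ)/def2-SVP in the gas phase, the energies are given in electronic energy and a barrier is counted from the separated molecules, unless something else is named. For this saddle point the calculation gives a barrier of 16.5 kcal/mol above the separated molecules, in electronic energy at ωB97M-V/def2-TZVP//B3LYP-D3(BJ)/def2-SVP in the gas phase. The blind forecast of 22.0 kcal/mol for the barrier in electronic energy above the separated molecules at ωB97M-V/def2-TZVP//B3LYP-D3(BJ)/def2-SVP in the gas phase proved 5.5 kcal/mol too high. Zero-point energy brings a barrier of 17.3 kcal/mol above the separated molecules, in electronic energy with zero-point energy at ωB97M-V/def2-TZVP//B3LYP-D3(BJ)/def2-SVP in the gas phase. Enthalpy gives a barrier of 16.9 kcal/mol above the separated molecules, in enthalpy at ωB97M-V/def2-TZVP//B3LYP-D3(BJ)/def2-SVP in the gas phase. Free energy comes next, with a barrier of 29.4 kcal/mol above the separated molecules, in free energy (harmonic, 1 atm) at ωB97M-V/def2-TZVP//B3LYP-D3(BJ)/def2-SVP in the gas phase. The Grimme treatment of the low modes brings a barrier of 30.6 kcal/mol above the separated molecules, in free energy (low modes after Grimme, 1 atm) at ωB97M-V/def2-TZVP//B3LYP-D3(BJ)/def2-SVP in the gas phase. A standard state names the reference concentration of each species in a free energy, and for dissolved molecules that reference is a molar concentration in place of a gas pressure. The harmonic treatment on this scale comes to a barrier of 27.5 kcal/mol above the separated molecules, in free energy (harmonic, 1 M) at ωB97M-V/def2-TZVP//B3LYP-D3(BJ)/def2-SVP in the gas phase. The low-mode treatment on the same scale comes to a barrier of 28.8 kcal/mol above the separated molecules, in free energy (low modes after Grimme, 1 M) at ωB97M-V/def2-TZVP//B3LYP-D3(BJ)/def2-SVP in the gas phase.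

The step ends in the triazole `CC(=O)c1cnnn1-c1ccc(F)cc1`. The calculation finds a -64.2 kcal/mol reaction energy between the minima at the two ends of the path, in electronic energy at B3LYP-D3(BJ)/def2-SVP in the gas phase. A second value is a -66.2 kcal/mol reaction energy between the minima at the two ends of the path, in electronic energy at ωB97M-V/def2-TZVP//B3LYP-D3(BJ)/def2-SVP in the gas phase. The relaxed molecules show a -73.8 kcal/mol reaction energy between the separate, relaxed molecules of the two sides, in electronic energy at ωB97M-V/def2-TZVP//B3LYP-D3(BJ)/def2-SVP in the gas phase. The blind forecast of -54.0 kcal/mol for the reaction energy in electronic energy between the separate, relaxed molecules of the two sides at ωB97M-V/def2-TZVP//B3LYP-D3(BJ)/def2-SVP in the gas phase proved 19.8 kcal/mol too high.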